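Both paths discussed in this case begin from the same two molecules, the nitrile oxide `FC(F)(F)[C:7]#[N+:2][O-:4]` and the alkene `C/[CH:5]=[CH:8]\c1ccncc1`, and both end in a ring of five atoms. In the three-atom unit, C7 carries the trifluoromethyl group and is bonded to N2, which is bonded to O4. In the alkene, C5 bears a methyl group and C8 bears the pyridine ring. Whichever way the two molecules combine, the ring holds C5, C8, C7, N2 and O4, two new bonds form, and C5-C8 drops to a single bond. C7-N2, drawn triple in the nitrile oxide, is drawn double in both products. The trifluoromethyl group stays on C7, the methyl group on C5 and the pyridine ring on C8.

The fork lies in which end of the alkene meets which end of the three-atom unit. Path 2 is drawn as `FC(F)(F)[C:7]#[N+:2][O-:4].C/[CH:5]=[CH:8]\c1ccncc1>>C[C@@H:5]1[O:4][N:2]=[C:7](C(F)(F)F)[C@@H:8]1c1ccncc1`: C7-C8 and O4-C5 are the new bonds, and the product is `C[C@@H:5]1[O:4][N:2]=[C:7](C(F)(F)F)[C@@H:8]1c1ccncc1`. There O4 is bonded to the carbon with the methyl group, and C7 to the carbon with the pyridine ring. Path 1 is drawn as `FC(F)(F)[C:7]#[N+:2][O-:4].C/[CH:5]=[CH:8]\c1ccncc1>>C[C@@H:5]1[C:7](C(F)(F)F)=[N:2][O:4][C@@H:8]1c1ccncc1`: C7-C5 and O4-C8 are the new bonds, and the product is `C[C@@H:5]1[C:7](C(F)(F)F)=[N:2][O:4][C@@H:8]1c1ccncc1`. There O4 is bonded to the carbon with the pyridine ring, and C7 to the carbon with the methyl group.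

Three questions stay open. How far apart are the atoms of each new bond pair at the transition state? What barrier does each path have above the separated molecules? And once the barriers stand side by side, what else sets the two transition states apart?

For what comes below, by bond order is meant the Wiberg bond order in the IAO basis, by charge the IAO charge, at B3LYP-D3(BJ)/def2-SVP. The reacting atoms form a ring of five atoms at the transition state of either path. For the bond pair of path 2, the optimised structure has 2.21 Å for C7-C8 and 2.41 Å for O4-C5 at the transition state of path 2. For the bond pair of path 1, the computed saddle point has 2.18 Å for C7-C5 and 2.54 Å for O4-C8 at the transition state of path 1. As for the place of these saddle points along the reaction, the transition state is early in both paths.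

The energies come next. Here the level is ωB97M-V/def2-TZVP//B3LYP-D3(BJ)/def2-SVP in the gas phase, energies are told in electronic energy and a barrier is measured from the separated molecules, save where something else is named. Set side by side, going from path 2 to path 1 raises the barrier in electronic energy above the separated molecules at ωB97M-V/def2-TZVP//B3LYP-D3(BJ)/def2-SVP in the gas phase by 1.5 kcal/mol, from 11.2 kcal/mol to 12.7 kcal/mol. With these two barriers in place, path 2 is favoured over path 1, of the paths computed. That verdict is the one given by ωB97M-V/def2-TZVP, and only part of the levels tried name the same path.

What sets the two transition states apart? One part of the charge distribution is shared: the two paths are about the same in the charge on C7 and the charge on O4, all at the transition state. The next atoms to ask about are the alkene carbons. On path 2, C8 is the carbon that meets C7, and C5 is the one that meets O4. The computed structure has C8 with a charge of -0.16 e at the transition state of path 2 and C5 with a charge of -0.07 e. On path 1, C5 is the carbon that meets C7, and C8 is the one that meets O4. The calculation shows C5 with a charge of -0.12 e at the transition state of path 1 and C8 with a charge of -0.12 e.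

Now the products. Each ring is the one drawn above, and the two differ in where O4 and C7 are attached. The reaction energy in electronic energy between the separate, relaxed molecules of the two sides at ωB97M-V/def2-TZVP//B3LYP-D3(BJ)/def2-SVP in the gas phase on path 2, -56.9 kcal/mol, is lower than that on path 1, -55.6 kcal/mol. One comparison remains, with the barriers taken at the level used for the geometries. The barrier in electronic energy above the separated molecules at B3LYP-D3(BJ)/def2-SVP in the gas phase on path 2, 6.4 kcal/mol, and that on path 1, 6.5 kcal/mol, are about the same.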